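`COC(OC)[C:3](=[CH2:4])[CH-:5][N+:7]#[C:8]C`

How close do C4 and C8 stand when this step crosses its saddle point?

The step as drawn is `COC(OC)[C:3](=[CH2:4])[CH-:5][N+:7]#[C:8]C>>COC(OC)[C:3]1=[CH:5][N:7]=[C:8](C)[CH2:4]1`.

The step drawn here, read from left to right, is a 1,5-electrocyclisation of a C-vinyl nitrile ylide.

What do the two sides hold? On the left lies an open chain. C8 carries a methyl group and a triple bond to N7, which bears a formal positive charge. N7 is joined to C5, a carbon with one hydrogen and a formal negative charge. C5 is bonded to C3, and C3 holds the dimethoxymethyl group and a double bond to the methylene end, C4. On the right lies a neutral five-membered ring with one nitrogen in it.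

Which bonds have to change? One bond forms, C8-C4, and none breaks. The ends of the chain meet, so a ring closes. C3-C4 drops to a single bond, C5-C3 rises to a double bond, and C8-N7 drops to a double bond. The dimethoxymethyl group stays on C3, beside the new ring bond to C4, and the methyl group stays on C8, one of the two atoms of that bond.

Do these changes run in a single sweep, or in separate stages? Along the path the bonds change in one stage.

How close, then, are the two ends? The optimised saddle point has C8-C4 at 2.42 Å at the transition state, against C8-C4 at 1.51 Å at the product end of the path.

How much bond exists across that gap? The bond orders are of Wiberg's kind, in the IAO basis and the charges are IAO charges, at B3LYP-D3(BJ)/def2-SVP. The saddle point holds a C8-C4 bond order of 0.32 at the transition state. C8-C4 has covered 26% of the way to its product bond order.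

Where does this place the saddle point between the two ends of the path? The transition state is early.

What do the neighbouring bonds show at that point? The allyl-like stretch of the chain has a C3-C4 bond order of 1.55 at the transition state and a C5-C3 bond order of 1.31. Around the nitrogen, the same structure has a C8-N7 bond order of 1.92 and a C5-N7 bond order of 1.39.

What happens to the charges on the two atoms of the new bond? The calculation places -0.03 e on C8 at the reactant end of the path and 0.05 e on C8 at the transition state. At the other end of the forming bond it places -0.31 e on C4 at the reactant end of the path and -0.33 e on C4 at the transition state.

How high is the climb to this point, and where does the step end? The level is M06-2X/def2-TZVP//B3LYP-D3(BJ)/def2-SVP in the gas phase and the energies are given in free energy (low modes after Grimme, 1 atm), unless something else is named; a barrier is counted from the minimum at the reactant end of the path. The computed step has a barrier in free energy (low modes after Grimme, 1 atm) above the minimum at the reactant end of the path at M06-2X/def2-TZVP//B3LYP-D3(BJ)/def2-SVP in the gas phase that comes to 13.4 kcal/mol. For the whole step, from open chain to ring, the result is a -43.3 kcal/mol reaction energy in free energy (low modes after Grimme, 1 atm) between the minima at the two ends of the path at M06-2X/def2-TZVP//B3LYP-D3(BJ)/def2-SVP in the gas phase.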